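Two bonds have to be made in `FC(F)[C:1](CCC/[CH:8]=[CH:2]/[CH:5]=[CH2:9])=[CH2:3]>>FC(F)[C@@:1]12CCC[C@H:8]1[CH:2]=[CH:5][CH2:9][CH2:3]2`: C9-C3 and C8-C1. In the same step, C3-C1, C9-C5 and C2-C8 each drop to a single bond, and C5-C2 rises to a double bond. The structure on the left carries a conjugated chain of four carbons, C8, C2, C5 and C9, and a separate double bond, C3-C1. A tether of three methylene groups links C1 to C8, and C1 also bears the difluoromethyl group. The product as drawn holds a six-membered ring fused to a five-membered ring.

As drawn, from left to right, this step is an intramolecular Diels-Alder reaction.

How high is the barrier of this step? From which minimum is it counted, and how far does the number move when the level changes on the same structures?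

In what follows, here the level is ωB97M-V/def2-TZVP//B3LYP-D3(BJ)/def2-SVP in the gas phase, energies are told in electronic energy and a barrier is measured from the reactant at its lowest located minimum, save where something else is named. For the climb to the saddle point, the calculation finds a 27.8 kcal/mol barrier above the reactant at its lowest located minimum, in electronic energy at ωB97M-V/def2-TZVP//B3LYP-D3(BJ)/def2-SVP in the gas phase. The saddle point itself is trans: at C8-C1, where the rings meet, the two atoms on these carbons that lie in neither ring stand on opposite sides of the bond, and the ring fusion is trans.

A barrier also needs a zero. This single molecule offers a further starting point, the minimum at the reactant end of the path. The same saddle point then carries a 24.3 kcal/mol barrier above the minimum at the reactant end of the path, in electronic energy at ωB97M-V/def2-TZVP//B3LYP-D3(BJ)/def2-SVP in the gas phase.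

The next question concerns the level, with the geometries held fixed. One set of structures, the saddle point and the minima on both sides as optimised at B3LYP-D3(BJ)/def2-SVP, gives a barrier in electronic energy above the reactant at its lowest located minimum in the gas phase of 23.4 kcal/mol at B3LYP-D3(BJ)/def2-SVP, 23.3 kcal/mol at PBE0-D3(BJ)/def2-TZVP, 28.9 kcal/mol at ωB97X-D/6-311+G(d,p), 26.9 kcal/mol at ωB97X-D/def2-SVP and 27.8 kcal/mol at ωB97M-V/def2-TZVP. Each value can then be set against the level on which the geometries were optimised. For the first comparison, going from B3LYP-D3(BJ)/def2-SVP to PBE0-D3(BJ)/def2-TZVP//B3LYP-D3(BJ)/def2-SVP, in electronic energy in the gas phase, moves the barrier, counted from the reactant at its lowest located minimum, by 0.1 kcal/mol: the two values count as about the same. On the same structures, going from B3LYP-D3(BJ)/def2-SVP to ωB97X-D/def2-SVP//B3LYP-D3(BJ)/def2-SVP, in electronic energy in the gas phase, raises the barrier, counted from the reactant at its lowest located minimum, by 3.5 kcal/mol. Likewise on those structures, going from B3LYP-D3(BJ)/def2-SVP to ωB97X-D/6-311+G(d,p)//B3LYP-D3(BJ)/def2-SVP, in electronic energy in the gas phase, raises the barrier, counted from the reactant at its lowest located minimum, by 5.5 kcal/mol.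

Where does the step lead? The ring closure ends at `FC(F)[C@]12CCC=C[C@@H]1CCC2`. The path ends with a reaction energy of -35.0 kcal/mol between the minima at the two ends of the path, in electronic energy at ωB97M-V/def2-TZVP//B3LYP-D3(BJ)/def2-SVP in the gas phase. A second value is a reaction energy of -31.5 kcal/mol between the minima at the two ends of the path, in electronic energy at B3LYP-D3(BJ)/def2-SVP in the gas phase.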